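Look first at the bond that forms and the bond that breaks in the step you asked about: `[Pd+:5]([c:8]1c(C2C(=O)N3N(C2=O)CC[O:6]CC3)c(OC)cc(c1)C)(<-[OH:7][B-:2]([OH:3])([c:1]1cccs1)O)<-[P:4](C1CCCCC1)(C1CCCCC1)C1CCCCC1>>[Pd:5]([c:1]1sccc1)([c:8]1c(C2C(N3N(C2=O)CC[O:6]CC3)=O)c(cc(c1)C)OC)(<-[P:4](C1CCCCC1)(C1CCCCC1)C1CCCCC1)<-[OH:7][B:2]([OH:3])O`. C1 leaves B2 for Pd5. In kind, the step is a transmetalation from boron to palladium. Pd5 holds the aryl ring at C8, the phosphorus P4 and the hydroxyl oxygen O7, while B2 holds the thienyl ring at C1, the same O7 and a further pair of hydroxyl groups, one of them carrying H3. The phosphine is tricyclohexylphosphine, bound through P4. At the start C1 is bound to B2 and already reaches the fourth site on Pd5. A neural network potential named OrbMol v2 gave both geometries and energies.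

The forecaster saw Pd5 as a cationic square-plane center, with the aryl at C8 held opposite the hydroxyl oxygen O7 and the phosphine opposite the open site that C1 already touched. It judged the electron-rich thienyl ring a good nucleophile at C1, and the boronate primed to give up that carbon, with the tether through O7 holding it near the metal. It therefore expected little reorganization, with C1-B2 stretching as boron flattened toward a neutral boric acid unit, while C1 slid in and the ring tilted. Against that it weighed the strain in the ring of Pd5, O7, B2 and C1 and the cost of placing a strong carbon donor opposite P4, which led it to a moderate barrier. It pictured a saddle point fairly early to middling, with Pd5-C1 already near a full bond and C1-B2 only partly stretched. Losing the charge separation in the gas phase, it reasoned, made the end clearly downhill, with boric acid still held weakly through O7. The weak oxygen contact and the strong donor opposite P4 tempered that gain in its view.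

The potential approximates ωB97M-V in def2-TZVPD. Take the geometry around the metal first. Around Pd5, C1 faces P4 and O7 faces C8 at the saddle. At the saddle point Pd5-C1 stands at 2.12 Å; it is 2.40 Å before the step and 2.04 Å after the step. C1-B2 is 1.65 Å before the step and 2.03 Å at the saddle point. Set the forecast against those two bonds. The guess for the forming bond at the transition state, 2.25 Å, proved 0.13 Å too long. On the breaking bond at the transition state the forecaster offered 1.85 Å, which is 0.18 Å too short. The other atoms of the ring move as well. The angle Pd5-C1-B2 goes from 87° before the step to 82° at the saddle. Before the step Pd5-O7 is 2.16 Å, at the saddle point 2.16 Å. At the transition state B2-O7 is 1.47 Å; it is 1.53 Å before the step and 1.41 Å after the step. Pd5-P4 moves from 2.31 Å through 2.36 Å at the transition state to 2.42 Å. The angle P4-Pd5-C1 is 163° at the saddle point and 158° after the step. Now watch H3, on a boron-bound hydroxyl, and the ring oxygen O6 in the group beside C8. Before the step the contact H3···O6 is 4.1 Å, at the saddle point 4.2 Å, after the step 1.9 Å.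

Energy is the second half of your answer. The measure is gas-phase electronic energy, from the starting form, save where noted. The computation gives a barrier of 11.0 kcal/mol in electronic energy. One starting conformer underlies the barrier. On the barrier in electronic energy the forecaster gave 10.0 kcal/mol, which is 1.0 kcal/mol too low. Beside it stands 10.5 kcal/mol as the free energy of activation at 298 K (Grimme's treatment of low modes). The end lies 6.0 kcal/mol below the start in electronic energy. For end minus start in electronic energy the guess was -14.0 kcal/mol, 8.0 kcal/mol too low. The end faces a return barrier of 17.0 kcal/mol in electronic energy. The free energy of the step at 298 K comes to -4.6 kcal/mol. Only this one step of the cycle was computed.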